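Let us begin with what the forecaster could see and what it could not. It had the two structures, the bonds that change, the level and the medium, and it had no number from the calculation. We draw the reaction on the board: `C=[CH:1]C.[H]/N=[C:6](/C)[N:4](N)N>>[H]/N=[CH:6]/C.C=[C:1](C)[N:4](N)N`. Partner A is `C=[CH:1]C`, which bears C1 and H1, and partner B is `[H]/N=[C:6](/C)[N:4](N)N`, which bears N4 and C6. Reading the drawing, H1 moves from C1 to C6, while N4 moves from C6 to C1. So C6-H1 and N4-C1 form, C1-H1 and N4-C6 break, and the reacting atoms make a ring of four atoms. C1 keeps its double bond to the methylene end and its methyl group. C6 keeps its double bond to the imine nitrogen and its own methyl group, and N4 carries two further nitrogens with it.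

The forecaster pictured one cyclic exchange between two closed-shell molecules, with no ionic intermediate. It reasoned that no pericyclic stabilization would help. The forecaster thought the four-atom array would have to hold the migrating hydrogen and the nitrogen partly bonded to either partner. It judged an exchange between neutral, unpolarized fragments to be intrinsically costly, though it was mistaken to count partner B as unpolarized, since that partner's carbon-nitrogen bonds are polar. The barrier should belong with those of thermally forbidden exchanges of sigma bonds between neutral fragments. The forecaster reasoned that the new bonds would be of ordinary strength. It concluded that the exchange would be roughly thermoneutral, with no strong driving force toward either side. The transition state should then sit roughly midway. C6-H1 should stand well beyond its final length at that point, and N4-C6 should be extended by a comparable fraction.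

Now to the calculation. The optimised saddle point carries a single imaginary frequency of 964i cm-1. What moves in that mode? C6-H1 makes up 53% of the stretching of the four forming and breaking bonds in the imaginary mode, and C1-H1 makes up 46% of the stretching of the four forming and breaking bonds in the imaginary mode. For the two bonds to nitrogen, N4-C6 makes up 1% of the stretching of the four forming and breaking bonds in the imaginary mode, and N4-C1 makes up 0% of the stretching of the four forming and breaking bonds in the imaginary mode.

We take the lengths one bond at a time, starting on C6. The new bond to hydrogen finishes with a C6-H1 distance of 1.11 Å at the product end of the path. At the saddle point we find a C6-H1 distance of 1.59 Å at the transition state. The forecast of 1.40 Å for C6-H1 was 0.19 Å too short. The bond to nitrogen on that same carbon starts from an N4-C6 distance of 1.41 Å at the reactant end of the path. The optimised geometry has an N4-C6 distance of 1.72 Å at the transition state. The forecast of 1.95 Å for N4-C6 was 0.23 Å too long. On C1 the departing hydrogen gives a C1-H1 distance of 1.10 Å at the reactant end of the path and then a C1-H1 distance of 1.32 Å at the transition state. The remaining new bond shows an N4-C1 distance of 1.57 Å and then an N4-C1 distance of 1.41 Å at the product end of the path.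

For the look of the saddle point we need one convention. Bond orders are Wiberg bond orders in the IAO basis. On the forming side, the bond order of C6-H1 at the transition state, 0.28, is smaller than that of N4-C1, 0.81. On the breaking side, the bond order of C1-H1 at the transition state, 0.53, is smaller than that of N4-C6, 0.61. Let us write the progress of each bond beside it. C6-H1 stands at 31% of its change in bond order at the transition state, and N4-C1 stands at 74% of its change in bond order. C1-H1 stands at 43% of its change in bond order, and N4-C6 stands at 44% of its change in bond order. Around the ring, the four forming and breaking bonds have made 48% of their change in bond order on average, with a synchronicity of 0.82 at the transition state. The blind forecast that the transition state would be central holds: this is a central transition state. As for the sequence, along the path N4-C1 changes before C1-H1, and along the path C1-H1 and C6-H1 change together. The path has a single stage.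

That leaves the cost, and for the energies we fix one convention: barriers are counted from the separated molecules; unless something else is named they are given in electronic energy, in the gas phase, at B3LYP-D3(BJ)/def2-SVP. The exchange as drawn comes with a 6.1 kcal/mol reaction energy in electronic energy between the separate, relaxed molecules of the two sides at B3LYP-D3(BJ)/def2-SVP in the gas phase. At this level, that is more uphill than the roughly thermoneutral exchange the forecaster expected. On the frontier orbitals, the gap from the HOMO of partner B to the LUMO of partner A, 6.6 eV, is smaller than the gap from the HOMO of partner A to the LUMO of partner B, 7.7 eV. We split the climb into the distortion of each partner and their interaction. Of the two partners, the electronic distortion energy of partner B at B3LYP-D3(BJ)/def2-SVP in the gas phase, 35.9 kcal/mol, is smaller than that of partner A, 52.8 kcal/mol. The 52.8 kcal/mol of electronic energy to distort partner A, the 35.9 kcal/mol of electronic energy to distort partner B and the electronic interaction energy of -0.5 kcal/mol between them add up to the barrier of 88.2 kcal/mol in electronic energy above the separated molecules at B3LYP-D3(BJ)/def2-SVP in the gas phase. The blind forecast of 62.0 kcal/mol for the barrier in electronic energy above the separated molecules at B3LYP-D3(BJ)/def2-SVP in the gas phase was 26.2 kcal/mol too low.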